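`[Pd:1]<-1([c:6]2cc([C@H]3C([C@@H]3c3nc([nH]c3)N)(C)C)cc(Cl)c2)([Br:5])(<-[C:2]2N(C(C)C)C=CN2C(C)C)<-[CH2:4]=[CH2:3]1>>[Pd:1]<-12([Br:5])(<-[C:2]3N(C=CN3C(C)C)C(C)C)<-[cH]3[c:6]1([CH2:3][CH2:4]2)cc(Cl)cc3[C@H]1C(C)([C@@H]1c1nc([nH]c1)N)C`
I start at the amino group on the imidazole ring. That ring carries a hydrogen on one nitrogen and is bonded to a cyclopropane. The cyclopropane holds a pair of methyl groups on its third carbon. From there I step onto a benzene ring that also bears chlorine. Its carbon C6 is bonded to Pd1, and now I am at the metal. In the starting complex Pd1 holds a diisopropyl imidazolylidene carbene and bromide. The ethene unit C3-C4 sits side-on on Pd1 as well. What happens here is the shift of an aryl carbon from palladium to a bound alkene. In the drawing C6-C3 forms while Pd1-C3 breaks and Pd1-C6 loosens. A neural network potential named OrbMol v2 provided both energies and geometries. I keep my eye on Pd1, C3, C4 and C6. How are the groups arranged around the metal? At the start C6 stands across Pd1 from Br5, at the end C4 from C2, and no rearranged form was computed. How does the alkene lie at the start? The alkene starts in the plane of the other ligands, so no turn from an upright form is in the barrier. Where does the aryl ring finish? The ring that moved stays on Pd1 at the end, side-on through C6 and its neighbour. How far does the new bond travel? C6-C3 is 2.72 Å in the reactant form, 1.93 Å at the transition state and 1.52 Å in the product form. Does the metal keep hold of the aryl carbon at the saddle? Pd1-C6 passes from 2.02 Å in the reactant form to 2.13 Å at the transition state. Does C3 let go of the metal early? Pd1-C3 runs from 2.32 Å in the reactant form to 2.33 Å at the transition state and to 2.66 Å in the product form. Does C4 stay on the metal? Pd1-C4 goes from 2.07 Å at the saddle point to 2.03 Å in the product form. What happens inside the alkene? C4-C3 stands at 1.43 Å at the saddle point, against 1.35 Å in the reactant form and 1.53 Å in the product form. What do the other ligands do? Pd1-C2 moves from 2.01 Å in the reactant form to 2.09 Å at the transition state and to 2.14 Å in the product form. Pd1-Br5 comes to 2.48 Å in the transition structure, against 2.55 Å in the reactant form and 2.46 Å in the product form. OrbMol v2 was fitted to ωB97M-V/def2-TZVPD, and a small network taught at that level on like steps corrected the electronic energies. What does the step cost? Gas-phase electronic energy is meant, measured from the starting form. I read a climb of 17.5 kcal/mol to the saddle point. The path started from a single initial conformer. I also note a return barrier of 22.7 kcal/mol. The second minimum sits 5.2 kcal/mol below the first. Just this one step of the cycle was calculated.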